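Student: How high is the barrier for turning `CC1=C(O)C(=O)C=C1` into `CC1(C(O)=C=O)C=C1`, and what does the transition state look like?

Tutor: Let me begin with somebody who saw only the two drawings. On seeing them, the forecaster thought of a ring contraction. The five-membered ring should give way to a three-membered one, with a hydroxyketene side chain expected on the carbon that bears the methyl group.

The drawings themselves say this much. In the labelled reaction `C[C:3]1=[C:4](O)[C:7](=O)[CH:5]=C1>>C[C:3]1([C:4](O)=[C:7]=O)C=[CH:5]1`, C5 is bonded to the carbonyl carbon C7 in the reactant. In the product C5 is bonded to C3, the carbon with the methyl group. C7-C5 breaks and C3-C5 forms. The double bond drawn between C3 and C4 is a single bond in the product, and C4 and C7 are joined there by a double bond that continues into the carbonyl oxygen. The reacting atoms C3, C4, C7 and C5 make up a ring of four atoms at the saddle point.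

Now the reasoning toward the numbers. The forecaster mistook the reactant for a well-stabilised conjugated system, with the hydroxyl group on C4 expected to delocalise into the carbonyl group, when it is in fact a cyclopentadienone, destabilised by antiaromatic character. The forecaster judged that the product would be costly on two counts, the small unsaturated ring and the cumulated double bonds of the ketene. It reasoned that the methyl and hydroxyl groups could help a little but would not make up for that cost. The product was therefore expected to lie high above the reactant, and the barrier was expected to lie higher still. From that climb the forecaster inferred that the transition state should look like the product. It pictured C7-C5 as largely broken and stretched, and it expected C3-C5 to be substantially formed, with the three-membered ring almost closed.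

Let us take the geometry to begin with. On the breaking side, the optimised structures have C7-C5 measuring 1.49 Å at the reactant end of the path, and the saddle point has C7-C5 measuring 2.14 Å at the transition state. For this distance, the forecast of 2.15 Å for C7-C5 was 0.01 Å too long, which counts as a hit. On the forming side, the saddle point shows C3-C5 measuring 1.74 Å, and the path ends with C3-C5 measuring 1.51 Å at the product end of the path. The blind forecast of 1.95 Å for C3-C5 at the transition state was 0.21 Å too long.

Lengths tell only part of how far a bond has come, and bond orders tell the rest. A word on definitions: the bond orders are of Wiberg's kind, in the IAO basis and the charges are IAO charges, at B3LYP-D3(BJ)/def2-SVP. The saddle point carries a bond order of 0.62 for C3-C5 at the transition state and a bond order of 0.30 for C7-C5. The two bonds that change only in order show a bond order of 1.49 for C4-C7 and a bond order of 1.06 for C4-C3. Counted as progress, C3-C5 stands at 64% of its change in bond order, and C7-C5 stands at 71% of its change in bond order. In the mean, the two forming and breaking bonds have made 68% of their change in bond order on average. The calculation also finds a synchronicity of 0.95 at the transition state, and along the path the bonds change in one stage. As to where the saddle point lies on the path: the blind forecast that the transition state would be late holds: this is a late transition state.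

That leaves your question about height. For the convention, what follows is electronic energy at ωB97M-V/def2-TZVP on geometries from B3LYP-D3(BJ)/def2-SVP in the gas phase wherever nothing else is named, with each barrier counted from the minimum at the reactant end of the path. Between the two ends, the computation yields a reaction energy in electronic energy between the minima at the two ends of the path at ωB97M-V/def2-TZVP//B3LYP-D3(BJ)/def2-SVP in the gas phase that comes to 66.7 kcal/mol. The climb to the saddle point comes out as a 90.2 kcal/mol barrier in electronic energy above the minimum at the reactant end of the path at ωB97M-V/def2-TZVP//B3LYP-D3(BJ)/def2-SVP in the gas phase. Here the blind forecast of 55.0 kcal/mol for the barrier in electronic energy above the minimum at the reactant end of the path at ωB97M-V/def2-TZVP//B3LYP-D3(BJ)/def2-SVP in the gas phase was 35.2 kcal/mol too low.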